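What could the forecaster see, and what could it not? It saw the structures, the bonds that change, the level of theory and the medium. It saw no energy, no length and no bond order. So the first thing to set down is the drawing itself: `COC(=O)C[N:1]=[N+:9]=[N-:2].COC(=O)O[CH:3]=[CH2:8]>>COC(=O)C[N:1]1[N:9]=[N:2][C@H:3](OC(=O)OC)[CH2:8]1`. The step drawn here, read from left to right, is a 1,3-dipolar cycloaddition of an azide to an alkene. Partner A is `COC(=O)C[N:1]=[N+:9]=[N-:2]`, which bears N1, N2 and N9, and partner B is `[CH2:8]=[CH:3]OC(=O)OC`, which bears C3 and C8.

What can be read straight off this drawing? An ester group stands on the carbon attached to N1, and N2 is the terminal nitrogen. C3 carries the carbonate oxygen, and C8 is the terminal methylene carbon. The bonds N1-C8 and N2-C3 must form, and the product holds a ring of five atoms.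

Everything past that had to be reasoned. The forecaster reasoned that the ester group would withdraw electron density from the azide and lower its acceptor orbital. It reasoned that the carbonate oxygen would donate lone-pair density into the double bond and make C8 the nucleophilic end. From this polarization it expected N1-C8 to be the shorter forming bond at the transition state. N2-C3 should lag because the oxygen on C3 would absorb the positive character developing there. The azide would have to bend and the alkene would have to pyramidalize, and both should cost energy. The forecaster judged that a donor on the alkene and an acceptor on the azide would trim that barrier. It reasoned that the step would be strongly exothermic because two weak pi interactions would become two sigma bonds. The forecaster concluded that the transition state would be early, with long forming bonds.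

Each of these claims needs a test, and a test needs a saddle point to look at. Does this step have one? The calculation locates it, with a single imaginary frequency of 446i cm-1, and along the path the bonds change in one stage.

How long are the new bonds at that point? Take N1-C8. The optimised structure has N1-C8 measuring 2.08 Å at the transition state. The forecast of 2.05 Å for N1-C8 came out 0.03 Å too short, which counts as a hit. Now the partner bond. The same structure has N2-C3 measuring 2.15 Å. The forecast of 2.35 Å for N2-C3 came out 0.20 Å too long.

A distance at a saddle point means little until it has a yardstick. The finished ring supplies one, with N1-C8 measuring 1.46 Å at the product end of the path and N2-C3 measuring 1.48 Å.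

The next question needs a second measure. Charges are IAO charges and bond orders are Wiberg bond orders in the IAO basis, at B3LYP-D3(BJ)/def2-SVP. What do the new bonds amount to at the saddle point? The calculation has a bond order of 0.37 for N1-C8 at the transition state and a bond order of 0.36 for N2-C3. And the bonds of the old skeleton? Here the values are a bond order of 1.40 for N1-N9, a bond order of 1.50 for C8-C3 and a bond order of 2.10 for N9-N2. How far, then, has the change gone? N1-C8 has made 38% of its change in bond order, and N2-C3 has made 36% of its change in bond order. On average the two forming bonds stand at 37% of their change in bond order. The blind forecast that the transition state would be early holds: the transition state is early.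

That leaves the energy, and an energy means nothing until its convention is named. What follows is electronic energy at ωB97M-V/def2-TZVP on geometries from B3LYP-D3(BJ)/def2-SVP in the gas phase, with each barrier counted from the separated molecules, wherever nothing else is named. What does it cost to bring the two molecules into the geometry of the saddle point? The electronic distortion energy of partner B at B3LYP-D3(BJ)/def2-SVP in the gas phase, 10.7 kcal/mol, is smaller than that of partner A, 24.5 kcal/mol. What do the distorted partners receive in return? The calculation has an electronic interaction energy of -21.3 kcal/mol between the two distorted partners at the transition state at B3LYP-D3(BJ)/def2-SVP in the gas phase.

And the finished ring, how does it stand against the starting molecules? The answer is a reaction energy that comes to -30.9 kcal/mol in electronic energy between the separate, relaxed molecules of the two sides at ωB97M-V/def2-TZVP//B3LYP-D3(BJ)/def2-SVP in the gas phase.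

Last, how high is the climb? One answer is a barrier of 14.0 kcal/mol in electronic energy above the separated molecules at B3LYP-D3(BJ)/def2-SVP in the gas phase. The second answer is a barrier of 22.4 kcal/mol in electronic energy above the separated molecules at ωB97M-V/def2-TZVP//B3LYP-D3(BJ)/def2-SVP in the gas phase. The blind forecast of 19.0 kcal/mol for the barrier in electronic energy above the separated molecules at ωB97M-V/def2-TZVP//B3LYP-D3(BJ)/def2-SVP in the gas phase came out 3.4 kcal/mol too low.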